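A: The forecaster could see the drawn structures, the bonds that change and the question asked, but it could see no number of the calculation.

B: Show me what it had in front of it.

A: The reaction as drawn is `c1cc(c(cc1-c1[nH]/c(c(cn1)[C@@](OCC(F)(F)F)([O-:2])[NH2+:9]CCC)=N\[H])C#N)OCc1ccc(cc1)Br.[O:4]=[c:1]1cccc[nH:7]1>>CCC[NH:9][C@](c1/c([nH]c(-c2ccc(c(C#N)c2)OCc2ccc(cc2)Br)nc1)=N/[H])(OCC(F)(F)F)[OH:2].[c:1]1([n:7]cccc1)[OH:4]`

B: What class of step is that?

A: The drawing shows a proton relay through 2-pyridone which converts a zwitterionic tetrahedral adduct into the neutral form.

B: Which atoms do I watch?

A: In the substrate O2 carries the formal negative charge and N9 the formal positive charge, and both sit on one carbon. In the pyridone H7 sits on N7 and O4 is double-bonded to C1. O2-H7 and H9-O4 form, while N9-H9 and N7-H7 break. In the products the former H7 sits on O2, the former H9 sits on O4, and C1 bears O4 as a hydroxyl group beside N7.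

B: What did the forecaster make of the energy?

A: The forecaster reasoned that neutralizing two charges on one carbon should release much energy. It expected this release to outweigh the cost of the pyridone tautomerization. It concluded that the step should be strongly downhill and that the barrier should be low. It thought the barrier should come mostly from reorganizing the cyclic array of contacts.

B: And the lengths?

A: The forecaster pictured H7 moving to O2 first. That pull should make O4 basic enough to take H9. It judged that the large release of energy should make the transition state early for H9. H9 should belong to N9 there, with N9-H9 only somewhat stretched. H9-O4 should be short in a tight contact, and it should stay clearly longer than a covalent bond.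

B: Now the calculation. What does it rest on?

A: OrbMol v2 (a neural network potential) yielded the geometries and energies. Numbers mean gas-phase electronic energy, measured from the minimum at the start of the path, unless noted; at the start of the path the molecules form one complex. The barrier is that of one starting conformer.

B: How do the two minima compare?

A: The step comes with a reaction energy that comes to -1.8 kcal/mol from the first minimum to the last, where the products remain together as one complex. At this level, and from complex to complex, the step is less downhill than the forecaster expected.

B: How high is the climb?

A: The climb comes out as a barrier of 3.7 kcal/mol. The blind guess of 2.5 kcal/mol for the barrier came out 1.2 kcal/mol too low.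

B: Where does H7 sit at the transition state?

A: On the N7 side the structures have N7-H7 measuring 1.06 Å at the path's start and an N7-H7 distance of 1.37 Å at the transition state. On the O2 side they have O2-H7 measuring 0.99 Å in the path's last minimum and an O2-H7 distance of 1.13 Å in the transition structure.

B: What do the bond orders say?

A: GFN2-xTB yielded the Wiberg bond orders. Around H7 the computation yields an N7-H7 bond order of 0.34 at the transition state and an O2-H7 bond order of 0.52. Around H9 the computed values are an N9-H9 bond order of 0.72 and an H9-O4 bond order of 0.16. The carbon-oxygen link of the pyridone has an O4-C1 bond order of 1.39.

B: And the lengths around H9?

A: On N9 the optimised structures have an N9-H9 length of 1.04 Å at the path's reactant end and an N9-H9 distance of 1.09 Å at the saddle. The guess of 1.13 Å for N9-H9 was 0.04 Å too long.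

B: And on O4?

A: Here the structures have H9-O4 of length 1.01 Å at the product end and an H9-O4 distance of 1.54 Å at the saddle. The guess of 1.40 Å for H9-O4 turned out 0.14 Å too short. The potential aims to copy ωB97M-V with def2-TZVPD. The energy of the saddle point was lowered by three tenths of a kcal/mol, to agree with DFT on related steps.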